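`CC(C)O[C:9]1=[C:5](C)[CH2:6][S:3](=O)(=O)[CH2:7]1>>CC(C)O[C:9]([C:5](C)=[CH2:6])=[CH2:7].O=[S:3]=O`

`C[C:5]1=[C:9](F)[CH2:7][S:3](=O)(=O)[CH2:6]1>>C[C:5]([C:9](F)=[CH2:7])=[CH2:6].O=[S:3]=O`

One class holds both reactions shown: taken from left to right as drawn, either one is a cheletropic loss of sulfur dioxide from a 3-sulfolene to a diene.

Both reactions start from the same frame: a five-membered ring of S3, C6, C5, C9 and C7, with two oxygens on S3, a methyl group on C5 and a double bond between C5 and C9. The atom labels mean the same in both drawings. The left-hand side of each reaction holds one molecule, the ring compound. The right-hand side holds two: an open-chain diene with the carbon chain C7, C9, C5, C6, and sulfur dioxide, made up of S3 and its two oxygens. C7-S3 and C6-S3 break, so the ring is gone. C7-C9 rises to a double bond, C5-C6 rises to a double bond, and C9-C5 drops to a single bond.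

The one group that changes is the one on C9. The isopropoxy member carries an isopropoxy group there, attached through its oxygen; the fluoro member carries a fluorine atom. On the left-hand side, that group stands on a ring carbon next to C7, which is bonded to S3. On the right-hand side, it stands on an inner carbon of the diene. On both sides, it sits directly on an atom whose bonds change.

Reactants and products keep their gas-phase structures, and the solvent model is applied to these in a single-point calculation; a reaction energy is, for both members, the difference between the separate, relaxed molecules of the two sides, left-hand side subtracted from right-hand side; only the medium changes; the reaction energies stay electronic and at B3LYP-D3(BJ)/def2-SVP; a difference of 1.0 kcal/mol or less is too close to call; above that, the lower reaction energy is the more negative or less positive one.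

The isopropoxy member has a reaction energy of 8.2 kcal/mol in the gas phase, the fluoro member one of 5.1 kcal/mol, so that the fluoro member lies 3.1 kcal/mol lower.

The reaction energies in a conductor-like polarizable continuum model of acetonitrile are 11.5 kcal/mol (the isopropoxy member) and 8.2 kcal/mol (the fluoro member): the fluoro member is lower in reaction energy by 3.3 kcal/mol.

Run the fluoro member's reaction forwards and the isopropoxy member's backwards, on paper: the energy of that exchange is the fluoro member's reaction energy less the isopropoxy member's.

From the gas phase to the conductor-like model of acetonitrile, +3.3 kcal/mol is the shift of the isopropoxy member's reaction energy and +3.1 kcal/mol that of the fluoro member's; that takes the difference from -3.1 kcal/mol to -3.3 kcal/mol: a change of 0.2 kcal/mol.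

The count for this class covers 365 pairs built from 285 reactions: a pair's difference changes by a median of 0.5 kcal/mol, against 3.2 kcal/mol for a reaction energy alone, both as sizes; in eight pairs out of ten the change is 0.9 kcal/mol or less; a lower member is named in the gas phase in 269 pairs; in the conductor-like model of acetonitrile that member stays lower in 258, gives way in none, and the call is too close in 11; this pair was itself counted.

For one more pair from the class, no correction is applied: the difference in the gas phase is taken over in the conductor-like model of acetonitrile, and eight times out of ten that misses by 0.9 kcal/mol or less; of the 269 ranked pairs the ranking survives in 258; the 0.5 kcal/mol of a difference compares with 3.2 kcal/mol for a reaction energy on its own: at least double; whether the continuum model is right in itself, these counts do not say.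

The rule, applied to this pair, misses by 0.2 kcal/mol, within the 0.9 kcal/mol allowed; in the gas phase as in the conductor-like model of acetonitrile, the lower reaction energy belongs to the fluoro member.

How often such an estimate holds was counted on some computed cases of the class; for further cases it may hold less often.

B3LYP-D3(BJ)/def2-SVP puts the gas-phase reaction energies too low: on the same geometries ωB97M-V/def2-TZVP gives +16.9 kcal/mol for the isopropoxy member and +15.1 kcal/mol for the fluoro member.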